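Can you take me through this reaction, starting from the drawn structures and going on to its barrier?

Gladly, and we begin with the drawing itself: `O=c1o[cH:1][cH:6][cH:3][c:7]1C(F)(F)F.FC(F)[C:9]#[CH:2]>>O=C1O[C@H:1]2[CH:6]=[CH:3][C@:7]1(C(F)(F)F)[C:9](C(F)F)=[CH:2]2`. Read the ring on the left atom by atom. Starting from the carbonyl carbon, you meet the ring oxygen, then C1, C6, C3 and C7, and C7 closes back onto the carbonyl carbon. C1 carries one hydrogen and stands directly beside the ring oxygen. C7 carries the trifluoromethyl group and stands directly beside the carbonyl carbon. C6 and C3 carry one hydrogen each. Now the alkyne: C9 carries the difluoromethyl group, and C2 carries a hydrogen.

Next compare the two sides of the arrow. Two bonds form, C7-C9 and C1-C2. On the right, C1 and C7 are linked by three bridges: the ring oxygen with the carbonyl carbon, then C6 and C3, then C2 and C9. C3-C6 is drawn there as a double bond, and C9-C2, a triple bond on the left, is drawn as a double bond on the right. C7 holds the trifluoromethyl group, the carbonyl carbon, C3 and C9, with no hydrogen on it. C1 holds the ring oxygen, C6, C2 and its hydrogen.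

As drawn, from left to right, this step is a Diels-Alder reaction of a 2-pyrone with an alkyne. Along the path the bonds change in one stage.

That leaves the path itself to follow, from the reactant end to the product end, and two conventions come with its numbers. What follows is electronic energy at B3LYP-D3(BJ)/def2-SVP in the gas phase wherever nothing else is named, with each barrier counted from the complex of the two partners. Also, by bond order is meant the Wiberg bond order in the IAO basis.

Look at the atom pairs C7 and C9, and C1 and C2, which the new bonds join. 3% into the stretch of the path in which the bonds change, the electronic energy at B3LYP-D3(BJ)/def2-SVP in the gas phase stands at 15.0 kcal/mol above the complex of the two partners; C7-C9 is 2.73 Å long (bond order 0.05), C1-C2 is 2.56 Å long (0.06).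

Where does the transition state lie? The transition state comes at 38% of the stretch of the path in which the bonds change.

How far have the bond changes come there? Judged by how far the bond changes have come at the transition state, 34% on average (under 40% early, over 60% late), the transition state is early; the per cent of the stretch says where it lies on the way, which is another measure.

How high is the transition state? The calculation gives a barrier of 25.6 kcal/mol in electronic energy above the complex of the two partners at B3LYP-D3(BJ)/def2-SVP in the gas phase. Beside it stands a barrier of 28.5 kcal/mol in electronic energy above the complex of the two partners at ωB97M-V/def2-TZVP//B3LYP-D3(BJ)/def2-SVP in the gas phase.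

Now return to the two pairs, C7 with C9 and C1 with C2. 98% into the stretch of the path in which the bonds change, the electronic energy at B3LYP-D3(BJ)/def2-SVP in the gas phase stands at 16.6 kcal/mol below the complex of the two partners; C7-C9 is 1.72 Å long (bond order 0.87), C1-C2 is 1.54 Å long (0.97). The point at 98% of that stretch is not the path's end: its energy stands 15.5 kcal/mol above the minimum at the product end of the path. Over the whole step, the calculation finds a reaction energy in electronic energy between the minima at the two ends of the path at B3LYP-D3(BJ)/def2-SVP in the gas phase that comes to -32.1 kcal/mol.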